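The cyclopropyl member: `C/[CH:3]=[CH:6]/[CH2:8][B-:5](F)(F)[N+:7](C1CC1)=[CH2:2]>>C[C@H:3]([CH2:2][N:7](C1CC1)[B:5](F)F)[CH:6]=[CH2:8]`. The 1,3-dioxolan-2-yl member: `C/[CH:3]=[CH:6]/[CH2:8][B-:5](F)(F)[N+:7](C1OCCO1)=[CH2:2]>>C[C@@H:3]([CH2:2][N:7](C1OCCO1)[B:5](F)F)[CH:6]=[CH2:8]`. Taken from left to right as drawn, each of the two reactions is a transfer of the allyl group from boron to the imine carbon within the adduct of an allylborane with an imine, over a ring of six, giving an aminoborane.

The single change between the two structures is the group on N7: a ring of three carbons in the cyclopropyl member, and a five-membered ring with two oxygens in the 1,3-dioxolan-2-yl member, bonded to N7 through the ring carbon that stands between those oxygens. On the left-hand side of each reaction stands one molecule. In it N7 carries a formal positive charge and is bonded to the methylene carbon C2, while B5 carries a formal negative charge and holds the butenyl chain through C8, with a methyl group on C3 at the far end of that chain. On the right-hand side stands one neutral molecule, in which C3 bears the methyl group and a vinyl group made up of C6 and C8. Between the two sides, C3-C2 forms and C8-B5 is lost. C6-C8 rises to a double bond, C3-C6 drops to a single bond, and N7-C2 drops to a single bond. In both members and on both sides, the varied group stands on N7, itself an atom whose bond to C2 changes, and next to C2 and B5.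

Right-hand side less left-hand side, taken between the reactant and the product, each at its lowest located minimum: that is either member's reaction energy; a difference of 1.0 kcal/mol or less is too close to call; above that, the lower reaction energy is the more negative or less positive one; reactants and products keep the structures optimised at B3LYP-D3(BJ)/def2-SVP, at whichever level their energy is computed; what is compared throughout is the electronic reaction energy in the gas phase. Taken at M06-2X/def2-TZVP, the reaction energy is -25.5 kcal/mol in the cyclopropyl member's case and -27.3 kcal/mol in the 1,3-dioxolan-2-yl member's: the 1,3-dioxolan-2-yl member is lower in reaction energy by 1.8 kcal/mol. The cyclopropyl member has a reaction energy of -25.7 kcal/mol at ωB97M-V/def2-TZVP, the 1,3-dioxolan-2-yl member one of -27.3 kcal/mol; the 1,3-dioxolan-2-yl member's reaction energy is the lower of the two, by 1.6 kcal/mol. Run the 1,3-dioxolan-2-yl member's reaction forwards and the cyclopropyl member's backwards, on paper: the energy of that exchange is the 1,3-dioxolan-2-yl member's reaction energy less the cyclopropyl member's. Putting ωB97M-V/def2-TZVP in place of M06-2X/def2-TZVP shifts the cyclopropyl member's reaction energy by -0.2 kcal/mol and the 1,3-dioxolan-2-yl member's by 0.0 kcal/mol; that takes the difference from -1.8 kcal/mol to -1.6 kcal/mol: a change of 0.2 kcal/mol. From 134 reactions of this class 182 pairs were formed and counted: one reaction energy shifts by 0.3 kcal/mol and a pair's difference by 0.2 kcal/mol (median sizes); in eight pairs out of ten the difference changes by 0.3 kcal/mol at most; a lower member can be named at M06-2X/def2-TZVP in 128 pairs: at ωB97M-V/def2-TZVP the same member is lower in 113, the other in none, and the call is too close in 15; the pairs counted for the class include this pair. If a pair is a new one of this class, the difference at M06-2X/def2-TZVP is kept as the estimate at ωB97M-V/def2-TZVP, with 0.3 kcal/mol either way covering eight cases out of ten; in 113 of the 128 ranked pairs the lower member stays the same; for a single reaction energy the median shift is 0.3 kcal/mol: above a difference's 0.2 kcal/mol, yet under twice that; the counts compare one setting with the other and give no verdict on either level. The rule, applied to this pair, misses by 0.2 kcal/mol, within the 0.3 kcal/mol allowed; the 1,3-dioxolan-2-yl member stays the lower member, at M06-2X/def2-TZVP and at ωB97M-V/def2-TZVP.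

How often such an estimate holds was counted on some computed cases of the class; for further cases it may hold less often.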